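`C1COC([c:10]2[n:3][n:2][cH:6][n:11][n:4]2)O1.[CH:9]#[CH:7]`

C10 of the six-membered ring carries a five-membered ring with two oxygens, joined through the carbon that lies between those oxygens. C6, across the ring, carries a hydrogen. N3 and N4 flank C10, while N2 and N11 flank C6. C7 and C9 of the partner each carry one hydrogen.

The step as drawn is `C1COC([c:10]2[n:3][n:2][cH:6][n:11][n:4]2)O1.[CH:9]#[CH:7]>>C1COC([C@:10]23[N:3]=[N:2][C@H:6]([N:11]=[N:4]2)[CH:9]=[CH:7]3)O1`. The step drawn here, read from left to right, is a Diels-Alder reaction of an azine with an alkyne. Two bonds form, C6-C9 and C10-C7. In the drawn product, N2-N3 and N11-N4 are double bonds, and C7-C9 has dropped from a triple to a double bond.

What should happen, going by these structures alone? One would expect both new bonds to form in one concerted event, along a path of one stage. The forecaster reasoned that the difference between C6 and C10 should be the one source of unequal bonds. It expected C6-C9 to change before C10-C7, since C6 would be open and the group on C10 would have to swing back. The forecaster expected a central transition state. The forecaster reasoned that the alkyne would be a weak partner for the ring, and it thought that the group on C10 would bring the barrier down slightly.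

Unless something else is named, barriers are counted from the complex of the two partners and given in electronic energy, in the gas phase, at B3LYP-D3(BJ)/def2-SVP. Bond orders are Wiberg bond orders in the IAO basis and charges are IAO charges.

How do C6-C9 and C10-C7 stand on the climb? 26% into the stretch of the path in which the bonds change, the electronic energy at B3LYP-D3(BJ)/def2-SVP in the gas phase stands at 14.6 kcal/mol above the complex of the two partners; C6-C9 is 2.34 Å long (bond order 0.17), C10-C7 is 2.36 Å long (0.16).

Where does the transition state lie? The transition state lies at 43% of the stretch of the path in which the bonds change. The blind forecast that the transition state would be central does not hold: the two forming bonds have made 31% of their change in bond order at the transition state, on average: by that measure (under 40% early, over 60% late) it is early; where it lies on the way, in per cent of the stretch, is another measure.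

How high is the barrier? The calculation gives a barrier of 19.9 kcal/mol above the complex of the two partners, in electronic energy at ωB97M-V/def2-TZVP//B3LYP-D3(BJ)/def2-SVP in the gas phase. The path itself has a barrier of 17.5 kcal/mol above the complex of the two partners, in electronic energy at B3LYP-D3(BJ)/def2-SVP in the gas phase. The blind forecast of 21.0 kcal/mol for the barrier in electronic energy above the complex of the two partners at B3LYP-D3(BJ)/def2-SVP in the gas phase came out 3.5 kcal/mol too high.

Which point of the stretch marks each forming bond? C6-C9 is half changed at 55% of the stretch of the path in which the bonds change, and C10-C7 is half changed at 57% of that stretch. For the sequence, the blind forecast that C6-C9 would change before C10-C7 along the path stays open: the calculation does not settle it.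

How many stages does the path have? The forecast that the path would run in one stage holds: the path runs in one stage.

What do C6-C9 and C10-C7 look like on the far side of the barrier? 97% into the stretch of the path in which the bonds change, the electronic energy at B3LYP-D3(BJ)/def2-SVP in the gas phase stands at 30.6 kcal/mol below the complex of the two partners; C6-C9 is 1.56 Å long (bond order 0.98), C10-C7 is 1.61 Å long (0.95).

At 97% of that stretch the path is not yet at its end: the energy there lies 6.3 kcal/mol above the minimum at the product end of the path. The step has a -36.9 kcal/mol reaction energy between the minima at the two ends of the path, in electronic energy at B3LYP-D3(BJ)/def2-SVP in the gas phase.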